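Let us start with the bonds that have to be made and broken in `Cl[C:2]([CH:7]=[CH2:9])=[CH2:3].O=C[C:1](F)=[CH2:8]>>O=C[C@@:1]1(F)[CH2:3][C:2](Cl)=[CH:7][CH2:9][CH2:8]1`. What has to be made? C9-C8 forms and C3-C1 forms: two new bonds, and you can read both off the drawing. What has to be broken? Look at the double bonds on the left. C2-C3 drops to a single bond, C9-C7 drops to a single bond and C8-C1 drops to a single bond, while C7-C2 rises to a double bond. Chlorine stays on C2, and fluorine and the formyl group stay on C1. Count the ring in the product `O=C[C@:1]1(F)[CH2:8][CH2:9][CH:7]=[C:2](Cl)[CH2:3]1` and you arrive at six carbons: C1, C3, C2, C7, C9 and C8.

As drawn, from left to right, this step is a Diels-Alder reaction.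

At the saddle point of this step the reacting atoms form a ring of six atoms, and the shape is exo, with the carbonyl of the formyl group s-cis to the reacting C8-C1 double bond. Where was that structure found? The saddle point and the minima on both sides were optimised at B3LYP-D3(BJ)/def2-SVP. Every other level in this lecture is a single point on those geometries.

That leaves you two questions. How high does the saddle point lie above the separated molecules? And how far does that number differ from level to level? Both answers have to come from the calculation. Here the level is B3LYP-D3(BJ)/def2-SVP in the gas phase, energies are told in electronic energy and a barrier is measured from the separated molecules, save where something else is named.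

Take the differences first, one functional after another and one basis set after another. Start with the second functional in the set: with B3LYP-D3(BJ)/def2-SVP as the reference, M06-2X/6-31G(d)//B3LYP-D3(BJ)/def2-SVP gives a barrier, counted from the separated molecules, that is 2.7 kcal/mol higher, in electronic energy in the gas phase. The third functional comes with two basis sets. On the first of them, with B3LYP-D3(BJ)/def2-SVP as the reference, ωB97X-D/6-311+G(d,p)//B3LYP-D3(BJ)/def2-SVP gives a barrier, counted from the separated molecules, that is 5.7 kcal/mol higher, in electronic energy in the gas phase. On the second, with B3LYP-D3(BJ)/def2-SVP as the reference, ωB97X-D/def2-TZVP//B3LYP-D3(BJ)/def2-SVP gives a barrier, counted from the separated molecules, that is 7.2 kcal/mol higher, in electronic energy in the gas phase.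

What, then, are the barriers themselves? One set of structures, the saddle point and the minima on both sides as optimised at B3LYP-D3(BJ)/def2-SVP, gives a barrier in electronic energy above the separated molecules in the gas phase of 11.3 kcal/mol at B3LYP-D3(BJ)/def2-SVP, 14.0 kcal/mol at M06-2X/6-31G(d), 17.0 kcal/mol at ωB97X-D/6-311+G(d,p) and 18.5 kcal/mol at ωB97X-D/def2-TZVP.

Now turn to the other end of the path, the product against the reactants, and read the levels in the same order. The calculation starts with a -48.1 kcal/mol reaction energy in electronic energy between the separate, relaxed molecules of the two sides at B3LYP-D3(BJ)/def2-SVP in the gas phase. Next comes a -54.4 kcal/mol reaction energy in electronic energy between the separate, relaxed molecules of the two sides at M06-2X/6-31G(d)//B3LYP-D3(BJ)/def2-SVP in the gas phase. Then you have a -51.4 kcal/mol reaction energy in electronic energy between the separate, relaxed molecules of the two sides at ωB97X-D/6-311+G(d,p)//B3LYP-D3(BJ)/def2-SVP in the gas phase. Last comes a -49.3 kcal/mol reaction energy in electronic energy between the separate, relaxed molecules of the two sides at ωB97X-D/def2-TZVP//B3LYP-D3(BJ)/def2-SVP in the gas phase.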